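`FC(F)(F)c1ccc([N:6]=[N+:1]=[N-:3])cc1.C/[CH:4]=[CH:8]\CC#N`

The ring of atoms in which the bonds change at the saddle point has five members, N6, N1 and N3 from the azide and C4 and C8 from the alkene, and the step as drawn is `FC(F)(F)c1ccc([N:6]=[N+:1]=[N-:3])cc1.C/[CH:4]=[CH:8]\CC#N>>C[C@H:4]1[N:3]=[N:1][N:6](c2ccc(C(F)(F)F)cc2)[C@H:8]1CC#N`. As drawn, from left to right, this step is a 1,3-dipolar cycloaddition of an azide to an alkene.

Reading the drawing, N6 carries the aromatic ring with its trifluoromethyl group, N3 is the terminal nitrogen, C4 carries the methyl group and C8 carries the cyanomethyl arm. Two bonds form, N6-C8 and N3-C4. C8-C4 drops to a single bond, and N6-N1 drops to a single bond. The saddle point and the minima on both sides were optimised at B3LYP-D3(BJ)/def2-SVP, and every other level here is a single point on those structures. That leaves plain questions for anyone planning this reaction. How high is the barrier at each level, how much energy separates the two sides, and how far does each barrier stand from the one at the level of the optimisation?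

For the first number, unless the sentence names something else, read every energy as electronic energy at B3LYP-D3(BJ)/def2-SVP in the gas phase and every barrier as measured from the separated molecules. Starting from the level of the optimisation, azide and alkene have to get over a 12.2 kcal/mol barrier in electronic energy above the separated molecules at B3LYP-D3(BJ)/def2-SVP in the gas phase. The single points then come one functional after another. The first of them, a change of basis set alone, comes out as a 16.6 kcal/mol barrier in electronic energy above the separated molecules at B3LYP-D3(BJ)/def2-TZVP//B3LYP-D3(BJ)/def2-SVP in the gas phase. Next in line stands a 16.3 kcal/mol barrier in electronic energy above the separated molecules at PBE0-D3(BJ)/def2-TZVP//B3LYP-D3(BJ)/def2-SVP in the gas phase. A further functional brings a 21.5 kcal/mol barrier in electronic energy above the separated molecules at M06-2X/def2-TZVP//B3LYP-D3(BJ)/def2-SVP in the gas phase. The pair that remains opens with a 21.5 kcal/mol barrier in electronic energy above the separated molecules at ωB97X-D/def2-TZVP//B3LYP-D3(BJ)/def2-SVP in the gas phase. It closes with a 19.0 kcal/mol barrier in electronic energy above the separated molecules at ωB97M-V/def2-TZVP//B3LYP-D3(BJ)/def2-SVP in the gas phase.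

Now the two sides of the equation, azide and alkene on the left and the ring product on the right. The level of the optimisation has a reaction energy that comes to -29.1 kcal/mol in electronic energy between the separate, relaxed molecules of the two sides at B3LYP-D3(BJ)/def2-SVP in the gas phase. In the same order of levels, the first single point has a reaction energy that comes to -22.4 kcal/mol in electronic energy between the separate, relaxed molecules of the two sides at B3LYP-D3(BJ)/def2-TZVP//B3LYP-D3(BJ)/def2-SVP in the gas phase. The next entry is a reaction energy that comes to -31.6 kcal/mol in electronic energy between the separate, relaxed molecules of the two sides at PBE0-D3(BJ)/def2-TZVP//B3LYP-D3(BJ)/def2-SVP in the gas phase. After it stands a reaction energy that comes to -29.0 kcal/mol in electronic energy between the separate, relaxed molecules of the two sides at M06-2X/def2-TZVP//B3LYP-D3(BJ)/def2-SVP in the gas phase. Then comes a reaction energy that comes to -29.5 kcal/mol in electronic energy between the separate, relaxed molecules of the two sides at ωB97X-D/def2-TZVP//B3LYP-D3(BJ)/def2-SVP in the gas phase. The last of the six is a reaction energy that comes to -32.2 kcal/mol in electronic energy between the separate, relaxed molecules of the two sides at ωB97M-V/def2-TZVP//B3LYP-D3(BJ)/def2-SVP in the gas phase.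

Anyone reading a barrier in a paper has to ask what the choice of level does to the number, so back to the saddle point, level by level. With B3LYP-D3(BJ)/def2-SVP as the reference, B3LYP-D3(BJ)/def2-TZVP//B3LYP-D3(BJ)/def2-SVP gives a barrier, counted from the separated molecules, that is 4.4 kcal/mol higher, in electronic energy in the gas phase. Taking the next level, with B3LYP-D3(BJ)/def2-SVP as the reference, PBE0-D3(BJ)/def2-TZVP//B3LYP-D3(BJ)/def2-SVP gives a barrier, counted from the separated molecules, that is 4.1 kcal/mol higher, in electronic energy in the gas phase. For the one after it, with B3LYP-D3(BJ)/def2-SVP as the reference, M06-2X/def2-TZVP//B3LYP-D3(BJ)/def2-SVP gives a barrier, counted from the separated molecules, that is 9.3 kcal/mol higher, in electronic energy in the gas phase. Moving on, with B3LYP-D3(BJ)/def2-SVP as the reference, ωB97X-D/def2-TZVP//B3LYP-D3(BJ)/def2-SVP gives a barrier, counted from the separated molecules, that is 9.3 kcal/mol higher, in electronic energy in the gas phase. To close the series, with B3LYP-D3(BJ)/def2-SVP as the reference, ωB97M-V/def2-TZVP//B3LYP-D3(BJ)/def2-SVP gives a barrier, counted from the separated molecules, that is 6.8 kcal/mol higher, in electronic energy in the gas phase.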